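Let me start with what the forecaster could see. It had the drawn structures, the list of bonds that change, the level and the medium. It had no number of the calculation. I begin from the same place.

The reactant is `C[N:4](N)[C:3](=O)C[NH:9][C:1](=O)O`. N4 carries a methyl group and an amino group, and it is bonded to the carbonyl carbon C3. A methylene group links C3 to N9. N9 is bonded to C1, the carbon of the acid group. The products are `O=[C:3]1C[NH:9]1` and `C[N:4](N)[C:1](=O)O`. I read off the changes. N4-C1 forms. N9-C3 forms. N9-C1 breaks. N4-C3 breaks. The small product is a ring of three atoms. The reacting atoms N4, C3, N9 and C1 form a ring of four atoms at the transition state.

Now the forecast, step by step. The forecaster pictured a single exchange in which both nitrogens swap carbons in one motion. It reasoned that both carbonyl carbons would have to be partly tetrahedral while both nitrogens would be only weakly attached. It thought that the stabilisation of both amide groups would be largely given up on the way. The forecaster judged that the small lactam on the product side would add a further penalty. The neighbouring amino and hydroxyl groups were expected to give no help. From all this the forecaster concluded that the barrier should be very high. The forecaster inferred that the saddle point should look like the products. The breaking bonds were expected to be well stretched. N9-C1 was expected to be the longer of the two, since the forecaster thought that N9 would be committing to ring closure in the same motion.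

I turn to the calculation, geometry before energy. I take the breaking bonds one at a time. At the start the optimised structure has N9-C1 measuring 1.36 Å at the reactant end of the path. The saddle point shows N9-C1 measuring 1.92 Å at the transition state. On that distance, the forecast of 2.05 Å for N9-C1 was 0.13 Å too long, which counts as a hit. Next the amide bond of N4. It starts as N4-C3 measuring 1.37 Å at the reactant end of the path. At the top of the path I find N4-C3 measuring 1.71 Å at the transition state. The forecast of 2.00 Å for N4-C3 was 0.29 Å too long.

The forming bonds come next. Here N4-C1 at the transition state, 1.55 Å, and N9-C3, 1.54 Å, are about the same. At the far end they settle as N4-C1 measuring 1.36 Å at the product end of the path and N9-C3 measuring 1.35 Å.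

How does the molecule move across the top? The saddle point has a single imaginary frequency of 418i cm-1. Within that motion, N9-C1 makes up 72% of the stretching of the four forming and breaking bonds in the imaginary mode.

How far along is each bond? I need a convention: bond orders are Wiberg bond orders in the IAO basis and charges are IAO charges, at B3LYP-D3(BJ)/def2-SVP. With it, N9-C1 has made 68% of its change in bond order at the transition state, and N4-C3 has made 52% of its change in bond order. For the new bonds, N4-C1 has made 66% of its change in bond order, and N9-C3 has made 62% of its change in bond order. I also note that on average the four forming and breaking bonds stand at 62% of their change in bond order. As to where the saddle point lies, the blind forecast that the transition state would be late holds: the saddle point is late. About the course of the path, the path runs in two stages through a single transition state, with no minimum between them.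

Only the energy is left. The convention comes before the value: barriers are counted from the minimum at the reactant end of the path; unless something else is named they are given in electronic energy, in the gas phase, at ωB97M-V/def2-TZVP//B3LYP-D3(BJ)/def2-SVP. Between the two ends the computed path has a 47.4 kcal/mol reaction energy in electronic energy between the minima at the two ends of the path at ωB97M-V/def2-TZVP//B3LYP-D3(BJ)/def2-SVP in the gas phase. How high is the climb? I check the other functionals before I commit. One gives a barrier of 84.5 kcal/mol in electronic energy above the minimum at the reactant end of the path at B3LYP-D3(BJ)/def2-SVP in the gas phase. Another gives a barrier of 80.9 kcal/mol in electronic energy above the minimum at the reactant end of the path at M06-2X/def2-TZVP//B3LYP-D3(BJ)/def2-SVP in the gas phase. The value I keep is a barrier of 81.6 kcal/mol in electronic energy above the minimum at the reactant end of the path at ωB97M-V/def2-TZVP//B3LYP-D3(BJ)/def2-SVP in the gas phase. For this height, the blind forecast of 70.0 kcal/mol for the barrier in electronic energy above the minimum at the reactant end of the path at ωB97M-V/def2-TZVP//B3LYP-D3(BJ)/def2-SVP in the gas phase was 11.6 kcal/mol too low.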